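`Brc1ccc([C:3]2=[CH:6][CH:2]=[CH:7][C@@H:1]2[SiH3:8])cc1`

Bonds to make and break: Si8-C3 forms and Si8-C1 breaks, in `Brc1ccc([C:3]2=[CH:6][CH:2]=[CH:7][C@@H:1]2[SiH3:8])cc1>>Brc1ccc([C@:3]2([SiH3:8])[CH:1]=[CH:7][CH:2]=[CH:6]2)cc1`. As drawn, from left to right, this step is a [1,5]-sigmatropic shift of a silyl group around a cyclopentadiene ring.

The reactant is a five-membered all-carbon ring with two double bonds, joined through one ring single bond. Going round by label, the ring runs C1, C3, C6, C2, C7 and back to C1. C3-C6 and C2-C7 are the double bonds; C6-C2 and C1-C7 are single. C1 is the one saturated ring carbon. It carries one hydrogen and the silyl group, and it is a stereocentre as drawn. Si8 is the silicon of that group, with three hydrogens and C1 as its only other partners. C3 is the neighbour of C1 in the ring, and it carries a phenyl ring with a bromine para to the attachment point. C6, C2 and C7 each carry one hydrogen.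

Si8 leaves C1 and lands on C3, the adjacent ring carbon, with its three hydrogens still on it. The ring double bonds are rewritten as well: C3-C6 drops to a single bond, C1-C7 rises to a double bond, C2-C7 drops to a single bond and C6-C2 rises to a double bond. The hydrogen on C1 stays there, the bromophenyl group stays on C3, and the ring keeps its five atoms.

The product has C3 as its saturated ring carbon, bearing the silyl group and the bromophenyl group, while C1 now bears one hydrogen and is double-bonded to C7. As drawn, the product has no stereocentre.

Counted from the reactant at its lowest located minimum: electronic energies, gas phase, geometries from B3LYP-D3(BJ)/def2-SVP throughout. -0.6 kcal/mol: by so much this step's barrier moves from B3LYP/def2-SVP, 17.8 kcal/mol, to B3LYP-D3(BJ)/def2-SVP, 17.2 kcal/mol. Of its class 212 steps are computed alike: for them that move has a median of -0.4 kcal/mol, and eight of ten lie between -1.1 kcal/mol and +0.4 kcal/mol: this step lies inside that span. Between B3LYP/def2-SVP and B3LYP-D3(BJ)/def2-SVP the class's median move is small, -0.4 kcal/mol: on a next step of this class computed alike it is the allowance that counts: 0.8 kcal/mol around the barrier at B3LYP/def2-SVP with the median added, as in eight of ten or more of these steps. Held against this step: the sum, 17.4 kcal/mol, lies 0.2 kcal/mol from the barrier at B3LYP-D3(BJ)/def2-SVP, 17.2 kcal/mol: inside the allowance.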